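Start with what the drawings allow. The reactant is `[H]/N=[C:6](/[CH:3]=[N:1]\[H])[N:9](C)N` and the product is `C[N:9](N)[NH:1][CH:3]=[C:6]=N`. In the reactant N9, which carries a methyl group and an amino group, is attached to C6; C6 is joined to C3, and C3 to N1. In the product N9 is attached to N1. So N9-N1 forms and N9-C6 breaks, one bond of either kind. N9 moves from one end of the chain C6, C3, N1 to the other end, and the reacting atoms N9, C6, C3 and N1 close a ring of four atoms at the transition state. C3-N1, drawn double in the reactant, drops to a single bond, and C6-C3, drawn single, rises to a double bond.

Which other reactions change the same bonds, and what is fixed about them?

The class is defined by the bonds that form, break and change their bond order (N9-N1 forms, N9-C6 breaks, and C6-C3 and C3-N1 change their bond order), by one reactant molecule and by the RGD1 data set, computed anew at B3LYP-D3(BJ)/def2-SVP; nothing else is shared by rule. The numbers of the class are counted over 43 of the reactions of this class from the RGD1 data set that we have computed anew, each with a path of our own that joins its two ends.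

A sceptic asks, ahead of taking a number from such a collection, what kind of number it is and how well the collection predicts its own members. On the kind of number: unless something else is named, an energy here is an electronic energy at ωB97M-V/def2-TZVP on geometries from B3LYP-D3(BJ)/def2-SVP in the gas phase, and a barrier is counted from the minimum at the reactant end of the path. How close does the procedure come when it is tested on reactions whose barriers have been calculated? The test over the collection yields a mean absolute error of 9.7 kcal/mol for the card's own estimate of the barrier in electronic energy (the median of the other members), each member left out in turn. How often does it land close? In the same test, for 28% of the members the left-out estimate lies within two kcal/mol of the calculated barrier.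

With that in mind, where does the collection sit? Its anchor is a median barrier of the class of 86.4 kcal/mol in electronic energy above the minimum at the reactant end of the path. How wide is the spread around it? One end is marked by a 10th-percentile barrier of the class of 71.1 kcal/mol. The other end is marked by a 90th-percentile barrier of the class of 97.6 kcal/mol.

What does this say for the migration of N9 considered here, if its own result is kept out of the count? For this reaction, the class card's estimate of 86.5 kcal/mol for the barrier in electronic energy above the minimum at the reactant end of the path at ωB97M-V/def2-TZVP//B3LYP-D3(BJ)/def2-SVP in the gas phase, made without this reaction, came out 1.1 kcal/mol too high.

That clause already points to the reference value, which has to be given in its own right. The saddle point located for this reaction corresponds to a barrier of 85.4 kcal/mol in electronic energy above the minimum at the reactant end of the path at ωB97M-V/def2-TZVP//B3LYP-D3(BJ)/def2-SVP in the gas phase. And where does the product end lie? The path ends with a reaction energy of 38.0 kcal/mol in electronic energy between the minima at the two ends of the path at ωB97M-V/def2-TZVP//B3LYP-D3(BJ)/def2-SVP in the gas phase. For the collection, the counterpart is a median reaction energy of the class of 54.1 kcal/mol in electronic energy.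

An energy is one test; the geometry of the four-atom ring is another. How long are the two bonds to N9 at the saddle point? The optimised structure has lengths of 1.82 Å for N9-N1 and 1.63 Å for N9-C6 at the transition state. Could these have been taken from the collection as well? For the forming bond, the class card's estimate of 1.81 Å for N9-N1 at the transition state, made without this reaction, came out 0.01 Å too short. For the breaking bond, the class card's estimate of 1.57 Å for N9-C6 at the transition state, made without this reaction, came out 0.06 Å too short.

Lengths of two different kinds of bond say nothing directly about which change has come further, and for that a common measure is needed: bond orders are Wiberg bond orders in the IAO basis, at B3LYP-D3(BJ)/def2-SVP. By that measure, at the transition state, N9-C6 is less advanced than N9-N1. As for its place along the path, this is a central transition state.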